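`c1ccc([CH:8]=[N+:5]=[N-:6])cc1.[CH2:3]=[S:9]`

Which bonds have to be made and broken here: C8-S9, N6-C3, C8-N5, S9-C3? You have the whole reaction in front of you: `c1ccc([CH:8]=[N+:5]=[N-:6])cc1.[CH2:3]=[S:9]>>c1ccc([C@H:8]2[N:5]=[N:6][CH2:3][S:9]2)cc1`. The step drawn here, read from left to right, is a 1,3-dipolar cycloaddition of a diazo compound to a thiocarbonyl group.

Start on the left. What is `[N-:6]=[N+:5]=[CH:8]c1ccccc1`? It is phenyldiazomethane: C8 carries a phenyl ring and one hydrogen and is double-bonded to N5, which bears a formal plus charge and is double-bonded in turn to the terminal N6, with its formal minus charge. Its partner `[CH2:3]=[S:9]` is thioformaldehyde, with S9 double-bonded to C3, a methylene carbon. On the right stands `c1ccc([C@H:8]2[N:5]=[N:6][CH2:3][S:9]2)cc1`, a neutral five-membered ring of two carbons, two nitrogens and one sulfur. Which bonds are new? C8-S9 forms, N6-C3 forms, and these two close the ring. Which are gone? Two double bonds: C8-N5 drops to a single bond, and S9-C3 drops to a single bond. What sits at the reacting atoms in the product? C8 has four different neighbours, namely S9, N5, the phenyl ring and one hydrogen, and it is drawn with one defined configuration. C3 is bonded to N6, S9 and two hydrogens.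

The geometries come from B3LYP-D3(BJ)/def2-SVP and stay the same at both levels; electronic energies in the gas phase are used throughout; by reaction energy is meant the difference between the separate, relaxed molecules of the two sides. This step's reaction energy is -31.5 kcal/mol at B3LYP-D3(BJ)/def2-SVP and -37.9 kcal/mol at ωB97M-V/def2-TZVP; the shift is -6.4 kcal/mol. Over 71 counted steps of this class, the shift has a median of -5.2 kcal/mol, eight of ten from -6.2 kcal/mol to -4.2 kcal/mol; among those counted, this step lies under that span. As to a further step of the class, the class's rule gives its reaction energy at ωB97M-V/def2-TZVP as the one at B3LYP-D3(BJ)/def2-SVP less 5.2 kcal/mol, give or take 1.0 kcal/mol, as far as that span reaches from the median; it is the shift's spread that the margin measures: how near either level comes to the true value is another matter. On this step: -31.5 kcal/mol less 5.2 kcal/mol gives -36.7 kcal/mol; at ωB97M-V/def2-TZVP the calculation gives -37.9 kcal/mol, a gap of 1.2 kcal/mol, outside the margin.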